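`COC(=O)[C:6]1=[CH:3][CH:8]=[CH:7]C1.FC(F)C[CH:9]=[O:5]`

The ester group sits on C6 of a five-membered ring, and a ring methylene joins C6 to C7. The aldehyde carbon C9 carries a chain of two carbons, the outer one bearing two fluorines. The reaction as drawn is `COC(=O)[C:6]1=[CH:3][CH:8]=[CH:7]C1.FC(F)C[CH:9]=[O:5]>>COC(=O)[C@@:6]12C[C@@H:7]([CH:8]=[CH:3]1)[O:5][C@H:9]2CC(F)F`. The step drawn here, read from left to right, is a hetero-Diels-Alder reaction of a diene with a heterodienophile. Two bonds form, C6-C9 and C7-O5. C9-O5 drops to a single bond, as do C6-C3 and C8-C7, while C3-C8 rises to a double bond.

The forecaster reasoned that the ester group would draw electron density out of the diene. It argued that the fluorines would sharpen the aldehyde as an acceptor. Two electron-poor partners should then gain little from either a normal or an inverse demand pattern. The reaction should run mainly on the intrinsic reactivity of a locked diene and a polar carbonyl. The forecaster expected a barrier somewhat above that of the all-carbon cycloaddition of this diene. The exchange of two pi bonds for two sigma bonds should release energy. The forecaster expected less release than in the all-carbon case. Lost conjugation between ester and diene should cost a little as well.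

Unless something else is named, barriers are counted from the separated molecules and given in electronic energy, in the gas phase, at ωB97M-V/def2-TZVP//B3LYP-D3(BJ)/def2-SVP. On that count the calculation finds an 18.7 kcal/mol barrier in electronic energy above the separated molecules at ωB97M-V/def2-TZVP//B3LYP-D3(BJ)/def2-SVP in the gas phase. The blind forecast of 24.0 kcal/mol for the barrier in electronic energy above the separated molecules at ωB97M-V/def2-TZVP//B3LYP-D3(BJ)/def2-SVP in the gas phase was 5.3 kcal/mol too high.

The kinds of energy now come one after another. With zero-point energy the saddle point stands at a 21.2 kcal/mol barrier in electronic energy with zero-point energy above the separated molecules at ωB97M-V/def2-TZVP//B3LYP-D3(BJ)/def2-SVP in the gas phase. Enthalpy brings a 20.3 kcal/mol barrier in enthalpy above the separated molecules at ωB97M-V/def2-TZVP//B3LYP-D3(BJ)/def2-SVP in the gas phase. The harmonic free energy comes to a 35.1 kcal/mol barrier in free energy (harmonic, 1 atm) above the separated molecules at ωB97M-V/def2-TZVP//B3LYP-D3(BJ)/def2-SVP in the gas phase. The Grimme treatment of low modes gives a 35.8 kcal/mol barrier in free energy (low modes after Grimme, 1 atm) above the separated molecules at ωB97M-V/def2-TZVP//B3LYP-D3(BJ)/def2-SVP in the gas phase. The standard state of a free energy for dissolved species refers each one to a fixed molar concentration. On that footing the harmonic treatment yields a 33.3 kcal/mol barrier in free energy (harmonic, 1 M) above the separated molecules at ωB97M-V/def2-TZVP//B3LYP-D3(BJ)/def2-SVP in the gas phase. The Grimme treatment yields a 33.9 kcal/mol barrier in free energy (low modes after Grimme, 1 M) above the separated molecules at ωB97M-V/def2-TZVP//B3LYP-D3(BJ)/def2-SVP in the gas phase.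

All of these count from the separated molecules. The minimum at the reactant end of the path offers a second zero, the complex of the two partners. From there the saddle point stands at a 25.4 kcal/mol barrier in electronic energy above the complex of the two partners at ωB97M-V/def2-TZVP//B3LYP-D3(BJ)/def2-SVP in the gas phase. The same zero carries a 29.5 kcal/mol barrier in free energy (harmonic, 1 M) above the complex of the two partners at ωB97M-V/def2-TZVP//B3LYP-D3(BJ)/def2-SVP in the gas phase. Counted from the complex of the two partners the barrier in electronic energy at B3LYP-D3(BJ)/def2-SVP in the gas phase is 9.7 kcal/mol higher than counted from the separated molecules. The depth of the complex is no sharp number here: in a double-zeta basis close partners borrow each other's basis functions, and that lowers both the complex and the transition state by a few kcal/mol against the separated molecules.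

Now the far side of the saddle point. The step has a reaction energy of -10.7 kcal/mol in electronic energy between the separate, relaxed molecules of the two sides at ωB97M-V/def2-TZVP//B3LYP-D3(BJ)/def2-SVP in the gas phase. The blind forecast of -13.0 kcal/mol for the reaction energy in electronic energy between the separate, relaxed molecules of the two sides at ωB97M-V/def2-TZVP//B3LYP-D3(BJ)/def2-SVP in the gas phase was 2.3 kcal/mol too low. The path has a reaction energy of -1.9 kcal/mol in electronic energy between the minima at the two ends of the path at ωB97M-V/def2-TZVP//B3LYP-D3(BJ)/def2-SVP in the gas phase. The same two minima have a reaction energy of 3.9 kcal/mol in electronic energy between the minima at the two ends of the path at B3LYP-D3(BJ)/def2-SVP in the gas phase.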